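Note to self, start with what hangs on the reacting atoms in `CC(C)O[C@H:7]1[CH2:4][C:2](c2ccccc2)=[N:6]1>>CC(C)O/[CH:7]=[N:6]/[C:2](c1ccccc1)=[CH2:4]`: C7 carries an isopropoxy group through its oxygen plus one hydrogen, C2 carries a phenyl group, C4 is a plain methylene with two hydrogens, and N6 has no substituent at all. The step drawn here, read from left to right, is a four-electron ring opening of a 1-azetine.

Going round the reactant ring: C7 is joined to C4, C4 to C2, C2 to N6, and N6 back to C7, so the ring has four atoms. The ring's one double bond is C2-N6, drawn between the phenyl-bearing carbon and the nitrogen. C7 is the ring carbon with both oxygen and nitrogen attached, and it is a stereocentre, drawn with a defined configuration. C4 sits between C7 and C2, so it is the methylene that links the carbon bearing the isopropoxy group to the carbon bearing the phenyl group.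

Now the changes. One bond breaks: C4-C7, which opens the ring between the methylene and the stereocentre. No new connection between atoms appears anywhere in the step. The other three changes stay on atoms already bonded: C4-C2 rises to a double bond, N6-C7 rises to a double bond, and C2-N6 drops to a single bond. The isopropoxy and phenyl groups come through with their own bonds unchanged.

The product is an open chain with two new double bonds: C4 is now a terminal methylene on C2, and C7, with the stereocentre gone, bears its hydrogen and the isopropoxy group beside the new double bond to N6, drawn with the isopropoxy group and C2 on opposite sides.

Both barriers are electronic energies in the gas phase, counted from the reactant at its lowest located minimum, on geometries from B3LYP-D3(BJ)/def2-SVP. -0.7 kcal/mol: by so much this step's barrier moves from B3LYP/def2-SVP, 22.0 kcal/mol, to B3LYP-D3(BJ)/def2-SVP, 21.3 kcal/mol. The 328 steps of its class computed alike show -0.3 kcal/mol in the median for that change, eight of ten between -1.3 kcal/mol and +0.3 kcal/mol: this step lies inside that span. The class's median move, -0.3 kcal/mol, is small: what counts on a next step of this class computed alike is the allowance: the barrier at B3LYP/def2-SVP with the median added came within 1.0 kcal/mol of the barrier at B3LYP-D3(BJ)/def2-SVP in eight of ten or more of these steps. This step's own sum, 21.7 kcal/mol, misses its barrier at B3LYP-D3(BJ)/def2-SVP by 0.4 kcal/mol: within the allowance.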